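`CC(=O)/[CH:3]=[N+:4](/C)[O-:8].CC(=O)O[CH:6]=[CH2:5]>>CC(=O)O[C@@H:6]1[O:8][N:4](C)[C@H:3](C(C)=O)[CH2:5]1`

`CC(=O)/[CH:3]=[N+:4](/C)[O-:8].N#CC[CH:6]=[CH2:5]>>CC(=O)[C@@H:3]1[N:4](C)[O:8][C@H:6](CC#N)[CH2:5]1`

As drawn, from left to right, either reaction is a 1,3-dipolar cycloaddition of a nitrone to an alkene.

The one change between the two structures is the group on C6: the acetoxy member carries an acetoxy group there, the cyanomethyl member a cyanomethyl group. The nitrone is common to both reactions. Its three atoms C3, N4 and O8 carry a double bond between C3 and N4, a formal plus charge on N4 and a formal minus charge on O8, with a methyl group on N4 and an acetyl group on C3. The alkene of the acetoxy member is vinyl acetate, that of the cyanomethyl member allyl cyanide. Each has an unsubstituted methylene end, C5, and a C6 that bears one hydrogen and the varied group. The acetoxy group is joined to C6 through its ester oxygen, the cyanomethyl group through a methylene carbon that carries the cyano group. Two bonds form, C3-C5 and O8-C6, so the varied group stands directly on a reacting atom. C3-N4 drops to a single bond, and so does C5-C6. No atom leaves either molecule. Each product is an isoxazolidine, a saturated five-membered ring of O8, N4, C3, C5 and C6 that keeps all three substituents.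

No structure is optimised anew for the other kind of energy: geometries and harmonic frequencies are those of B3LYP-D3(BJ)/def2-SVP; which barrier is the lower is said only for gaps over 1.0 kcal/mol; for either member a barrier is the height above the separated molecules; every barrier below is computed at B3LYP-D3(BJ)/def2-SVP in the gas phase; for the free energies every molecule counts as an ideal gas at 1 atm and 298.15 K; the free energy, unlike the electronic energy, counts that two separate molecules give up free motion to reach one saddle point. The acetoxy member comes to a barrier of 6.3 kcal/mol in electronic energy, the cyanomethyl member to one of 8.1 kcal/mol, a gap of 1.8 kcal/mol with the acetoxy member as the lower. In free energy, the acetoxy member has a barrier of 21.0 kcal/mol and the cyanomethyl member one of 21.9 kcal/mol: 0.9 kcal/mol apart, and so too close to call. With the change of the kind of energy the acetoxy member's barrier moves by +14.7 kcal/mol and the cyanomethyl member's by +13.8 kcal/mol; the cyanomethyl member's barrier less the acetoxy member's makes a gap of +1.8 kcal/mol before the change and of +0.9 kcal/mol after, a move of 0.9 kcal/mol. Among 211 counted pairs that 286 reactions of the class form, a barrier's move has a median size of 14.6 kcal/mol, a gap's move one of 0.5 kcal/mol, and eight of ten gaps move by no more than 0.8 kcal/mol; where the gap is called in electronic energy, in 136 pairs, the order holds in free energy in 116, turns in none and is too close to call in 20; this pair is one of those counted. For a further pair of this class, carry the gap over from electronic energy to free energy unchanged and allow 0.8 kcal/mol, which covers eight cases of ten; a barrier by itself moves by 14.6 kcal/mol in the median, at least twice as far as a gap (0.5 kcal/mol); how true the harmonic treatment is lies outside these numbers. Here the gap moves by 0.9 kcal/mol, which is beyond the allowance of 0.8 kcal/mol; the acetoxy member has the lower barrier in electronic energy; in free energy the two are too close to call.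

How often such an estimate holds was counted on some computed cases of the class; for further cases it may hold less often.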